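In `[H]/N=[C:7](N)/[C:5](=N\[H])[C:9](/N)=[N:8]/C>>[H]/N=[C:7](\N)[N:8](C)[C:9](N)=[C:5]=N`, the bond to be made is C7-N8 and the bond to be broken is C5-C7. A class means here the same pattern of bonds that form, break or change their order, between the same elements; its members are steps of two public data sets, computed anew. The reactant is an open chain of three carbons, C7, C5 and C9, with N8 attached at the C9 end. The middle carbon, C5, carries an imino group whose nitrogen bears one hydrogen, and its two remaining bonds go to C7 and C9. The end carbon C7 carries a second imino group of the same kind and an amino group. The other end carbon, C9, carries an amino group and is double bonded to N8, and N8 bears a methyl group. Three bonds separate C7 from N8 along the chain: C5-C7, C9-C5 and C9-N8. In the step, C7 gives up its bond to C5 and takes up a bond to N8. C9-N8 drops to a single bond, and C9-C5 rises to a double bond. All hydrogen atoms stay on the atoms that carry them as drawn, and the two amino groups, the methyl group and the imino group on C7 stay in their places. At the saddle point the reacting atoms C5, C7, N8 and C9 form a ring of four atoms. New in the product are the C7-N8 bond and a ketenimine unit, with cumulated double bonds running from C9 through C5 to the imino nitrogen. N8 now bears three carbons: C7, C9 and the methyl carbon. C7 now bears three nitrogens: N8, its imino nitrogen and its amino nitrogen. Counted from the minimum at the reactant end of the path: electronic energies, gas phase, geometries from B3LYP-D3(BJ)/def2-SVP throughout. Between M06-2X/def2-TZVP and ωB97M-V/def2-TZVP this step's barrier moves by -0.3 kcal/mol: from 67.0 kcal/mol to 66.7 kcal/mol. For that change the class's median is -0.1 kcal/mol over 282 steps computed alike; eight of ten lie between -0.8 kcal/mol and +1.0 kcal/mol; this step lies inside that span. A small median move, -0.1 kcal/mol: what counts on a next step of this class computed alike is the allowance, 1.1 kcal/mol around the barrier at M06-2X/def2-TZVP with the median added: it held in eight of ten or more of these steps. For this step the sum is 66.9 kcal/mol and the barrier at ωB97M-V/def2-TZVP 66.7 kcal/mol: 0.2 kcal/mol apart, within the allowance; taken as it is, the barrier at M06-2X/def2-TZVP misses that at ωB97M-V/def2-TZVP by 0.3 kcal/mol; this step is one of the 282 steps counted.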